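Bonds to make and break, reading `C1CC1[N+:5]([CH-:7][CH:2]=[CH2:6])=[CH2:8]>>C1CC1[N:5]1[CH:7]=[CH:2][CH2:6][CH2:8]1` from left to right: C8-C6 forms, and that is the one new connection between atoms. No bond breaks. The step drawn here, read from left to right, is a 1,5-electrocyclisation of a C-vinyl azomethine ylide. Start with the reactant, `[CH2:6]=[CH:2][CH-:7][N+:5](=[CH2:8])C1CC1`. Its backbone is an open chain of five heavy atoms, running C8, N5, C7, C2, C6. N5 carries the formal plus charge and C7 the formal minus charge. N5 is double-bonded to C8 and single-bonded to C7. C7 is single-bonded to C2, and C2 is double-bonded to C6. Both chain ends are methylene carbons: C8 and C6 each bear two hydrogens and no substituent. C7 and C2 each bear one hydrogen. The third group on N5 is a cyclopropyl group, and its three-membered ring keeps all its bonds as drawn. Now the changes in bond order, as drawn. N5-C8 drops to a single bond. C2-C6 drops to a single bond. C7-C2 rises to a double bond. No hydrogen moves: each labelled carbon has the same hydrogen count on both sides. What is new in the product, `[CH:2]1=[CH:7][N:5](C2CC2)[CH2:8][CH2:6]1`, is a five-membered ring closed by C8-C6, with C7-C2 as its one double bond. N5 now bears three single bonds and no charge, and C7 has no charge either. Both barriers are electronic energies in the gas phase, counted from the reactant at its lowest located minimum, on geometries from B3LYP-D3(BJ)/def2-SVP. The barrier of this step: 10.7 kcal/mol at B3LYP-D3(BJ)/def2-SVP; 11.3 kcal/mol at B3LYP-D3(BJ)/def2-TZVP; the move, +0.6 kcal/mol. In its class, 93 steps computed alike, the same change comes to +0.5 kcal/mol in the median and to between +0.3 kcal/mol and +1.0 kcal/mol in eight of ten: this step lies inside that span. Between B3LYP-D3(BJ)/def2-SVP and B3LYP-D3(BJ)/def2-TZVP the class's median move is small, +0.5 kcal/mol: on a next step of this class computed alike it is the allowance that counts: 0.5 kcal/mol around the barrier at B3LYP-D3(BJ)/def2-SVP with the median added, as in eight of ten or more of these steps. For this step the sum is 11.2 kcal/mol and the barrier at B3LYP-D3(BJ)/def2-TZVP 11.3 kcal/mol: 0.1 kcal/mol apart, within the allowance; with nothing added the two barriers lie 0.6 kcal/mol apart; this step is itself among the 93 steps counted.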